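The two partners are `Clc1ccc(/[CH:3]=[S+:6]/[O-:2])cc1` and `FC(F)(F)[C:4]#[CH:8]`. The sulfur compound has C3 carrying a hydrogen and a para-chlorophenyl ring, and C3 is double-bonded to S6. S6 in turn carries O2, with a formal positive charge on sulfur and a formal negative charge on oxygen. The alkyne has C4 carrying the trifluoromethyl group, and C4 is triple-bonded to C8, which carries a hydrogen. The ends of the three-atom unit, C3 and O2, can each bond to one alkyne carbon, and two pairings are open. The substituted carbon at oxygen path joins O2 to the carbon bearing the trifluoromethyl group: `Clc1ccc(/[CH:3]=[S+:6]/[O-:2])cc1.FC(F)(F)[C:4]#[CH:8]>>FC(F)(F)[C:4]1=[CH:8][C@H:3](c2ccc(Cl)cc2)[S:6][O:2]1`. On this path C3-C8 and O2-C4 form, and the product is `FC(F)(F)[C:4]1=[CH:8][C@H:3](c2ccc(Cl)cc2)[S:6][O:2]1`. Its ring runs C3, S6, O2, C4, C8. The substituted carbon at carbon path joins C3 to that same carbon: `Clc1ccc(/[CH:3]=[S+:6]/[O-:2])cc1.FC(F)(F)[C:4]#[CH:8]>>FC(F)(F)[C:4]1=[CH:8][O:2][S:6][C@@H:3]1c1ccc(Cl)cc1`. On this path C3-C4 and O2-C8 form, and the product is `FC(F)(F)[C:4]1=[CH:8][O:2][S:6][C@@H:3]1c1ccc(Cl)cc1`. Its ring runs C3, S6, O2, C8, C4. On each path two bonds form, C3-S6 drops to a single bond, C4-C8 drops to a double bond, and the reacting atoms form a ring of five atoms at the transition state.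

How far apart do the reacting atoms stand at each transition state, how high is each barrier, and how do the two products compare? Optimisation of the oxygen-to-substituted-carbon pairing gives lengths of 2.25 Å for C3-C8 and 2.09 Å for O2-C4 at the transition state of the substituted carbon at oxygen path. The rival pairing has lengths of 2.35 Å for C3-C4 and 2.02 Å for O2-C8 at the transition state of the substituted carbon at carbon path.

Now the energies. Unless something else is named, an energy here is an electronic energy at ωB97M-V/def2-TZVP on geometries from B3LYP-D3(BJ)/def2-SVP in the gas phase, and a barrier is counted from the separated molecules. For the two barriers, going from the substituted carbon at carbon path to the substituted carbon at oxygen path raises the barrier in electronic energy above the separated molecules at ωB97M-V/def2-TZVP//B3LYP-D3(BJ)/def2-SVP in the gas phase by 2.6 kcal/mol, from 14.4 kcal/mol to 17.0 kcal/mol. The substituted carbon at carbon path is favoured over the substituted carbon at oxygen path, of the paths computed.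

How far have the new bonds come at each transition state? For this comparison, bond orders are Wiberg bond orders in the IAO basis, at B3LYP-D3(BJ)/def2-SVP. In the calculation, the transition state is early in both paths, and the two paths are about the same in the mean share of their change in bond order that the two forming bonds have made and the synchronicity, all at the transition state. Looking at one pair of new bonds, O2-C8 and C3-C4 are about equally far along at the transition state of the substituted carbon at carbon path.

The products come next, each with its own arrangement of the trifluoromethyl group in the ring. For these, the reaction energy in electronic energy between the separate, relaxed molecules of the two sides at ωB97M-V/def2-TZVP//B3LYP-D3(BJ)/def2-SVP in the gas phase on the substituted carbon at carbon path, -59.5 kcal/mol, is lower than that on the substituted carbon at oxygen path, -56.2 kcal/mol. The geometry optimisations carry energies of their own, and there the barrier in electronic energy above the separated molecules at B3LYP-D3(BJ)/def2-SVP in the gas phase on the substituted carbon at carbon path, 4.4 kcal/mol, is lower than that on the substituted carbon at oxygen path, 8.3 kcal/mol.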